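I start with what is drawn. The diene is `CO[c:8]1[cH:1][cH:9][cH:7]o1`, a five-membered ring with one oxygen. C8 bears a methoxy group; C7, C9 and C1 each bear a hydrogen. The partner is `N#C/[CH:2]=[CH:6]\C#N`, with a cyano group on C2 and another on C6. In the product `CO[C@@:8]12[CH:1]=[CH:9][C@@H:7](O1)[C@@H:6](C#N)[C@H:2]2C#N` the ring oxygen bridges C8 and C7.

Now the bonds. C8-C2 forms. C7-C6 forms. C8-C1 drops to a single bond, C9-C7 drops to a single bond, C2-C6 drops to a single bond, and C1-C9 rises to a double bond. The reacting atoms make a ring of six at the transition state, and the approach is exo.

How high is the climb? The forecaster reasoned that the methoxy group pushes electrons into the diene while the cyano groups pull them out of the alkene. It reasoned that this pairing should ease the climb. The forecaster thought that the furan ring gives up a stabilisation of its own, which should keep the climb from vanishing. For the reaction energy it reasoned that trading two pi bonds for two sigma bonds should release energy. It expected the lost ring stabilisation and the bridged cage to take some of that back.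

I fix the convention: unless something else is named, an energy here is an electronic energy at ωB97M-V/def2-TZVP on geometries from B3LYP-D3(BJ)/def2-SVP in the gas phase, and a barrier is counted from the separated molecules. For this saddle point I get a barrier in electronic energy above the separated molecules at ωB97M-V/def2-TZVP//B3LYP-D3(BJ)/def2-SVP in the gas phase that comes to 12.6 kcal/mol. The blind forecast of 12.5 kcal/mol for the barrier in electronic energy above the separated molecules at ωB97M-V/def2-TZVP//B3LYP-D3(BJ)/def2-SVP in the gas phase came out 0.1 kcal/mol too low, which counts as a hit. On the two sides of the step, the blind forecast of -15.0 kcal/mol for the reaction energy in electronic energy between the separate, relaxed molecules of the two sides at ωB97M-V/def2-TZVP//B3LYP-D3(BJ)/def2-SVP in the gas phase came out 0.6 kcal/mol too high, which counts as a hit.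

Next, the kind of energy. With the vibrations' ground level counted, going from electronic energy to electronic energy with zero-point energy at B3LYP-D3(BJ)/def2-SVP in the gas phase raises the barrier, counted from the separated molecules, by 1.1 kcal/mol. One step on, going from electronic energy to enthalpy at B3LYP-D3(BJ)/def2-SVP in the gas phase moves the barrier, counted from the separated molecules, by 0.6 kcal/mol, which counts as about the same. Then comes a barrier in free energy (harmonic, 1 atm) above the separated molecules at ωB97M-V/def2-TZVP//B3LYP-D3(BJ)/def2-SVP in the gas phase that comes to 26.5 kcal/mol. The treatment after Grimme lets each vibration's entropy lie between that of a harmonic oscillator and that of a free rotor, the softer the vibration the closer to the rotor, while zero-point energy and enthalpy stay harmonic. Treated that way, the same saddle point shows a barrier in free energy (low modes after Grimme, 1 atm) above the separated molecules at ωB97M-V/def2-TZVP//B3LYP-D3(BJ)/def2-SVP in the gas phase that comes to 26.9 kcal/mol. I change the standard state and find a barrier in free energy (harmonic, 1 M) above the separated molecules at ωB97M-V/def2-TZVP//B3LYP-D3(BJ)/def2-SVP in the gas phase that comes to 24.6 kcal/mol.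

Finally I keep the structures and swap the level: on the geometries optimised at B3LYP-D3(BJ)/def2-SVP, the saddle point's and those of the minima on both sides, the barrier in electronic energy above the separated molecules in the gas phase comes to 9.5 kcal/mol at B3LYP-D3(BJ)/def2-SVP, 13.2 kcal/mol at M06-2X/def2-TZVP, 12.6 kcal/mol at ωB97X-D/6-311+G(d,p), 11.3 kcal/mol at ωB97X-D/def2-SVP and 12.6 kcal/mol at ωB97M-V/def2-TZVP.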